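`C/[N+:9]([CH2-:3])=[CH:1]\C#N.C[CH:4]=[CH2:6]>>C[N:9]1[CH2:3][CH2:6][C@H:4](C)[C@H:1]1C#N`

`C/[N+:9]([CH2-:3])=[CH:1]\C#N.COC[CH:4]=[CH2:6]>>COC[C@H:4]1[C@H:1](C#N)[N:9](C)[CH2:3][CH2:6]1`

One class holds both reactions shown: taken from left to right as drawn, either one is a 1,3-dipolar cycloaddition of an azomethine ylide to an alkene.

The single change between the two structures is the group on C4: a methyl group in the methyl member, a methoxymethyl group in the methoxymethyl member. On the left-hand side of each reaction stand two separate molecules. One is the azomethine ylide, the same in both members: N9 carries a methyl group and a positive formal charge, C3 is a methylene end with a negative formal charge, and C1 carries a cyano group and is double-bonded to N9. The other is the alkene, with its double bond between C4 and the terminal methylene carbon C6. On the right-hand side stands one molecule with no formal charges, a five-membered ring of N9, C3, C6, C4 and C1. It has two bonds that the left-hand side lacks: C1-C4 and C3-C6. No bond breaks. C4-C6 drops to a single bond, and the double bond between nitrogen and the cyano-bearing carbon likewise drops to a single bond. The changed group sits on C4 on both sides, on an atom whose bonds change. In the methoxymethyl member its methylene carbon is attached to C4, and its oxygen and terminal methyl lie further off.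

A reaction energy is, for both members, the difference between the separate, relaxed molecules of the two sides, left-hand side subtracted from right-hand side; two reaction energies within 1.0 kcal/mol of each other are too close to call; otherwise the more negative one is named as the lower; structures are not part of the comparison: reactants and products are the gas-phase ones in both media; the reaction energies compared are electronic ones, from the single level B3LYP-D3(BJ)/def2-SVP.

In the gas phase the reaction energy of the methyl member is -57.7 kcal/mol and that of the methoxymethyl member -60.7 kcal/mol: the methoxymethyl member is lower in reaction energy by 3.0 kcal/mol.

In a conductor-like polarizable continuum model of toluene the methyl member shows a reaction energy of -55.2 kcal/mol, the methoxymethyl member one of -57.9 kcal/mol, so that the methoxymethyl member lies 2.7 kcal/mol lower.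

On paper, the methoxymethyl member's reaction forwards and the methyl member's backwards add up to an exchange, whose energy is the methoxymethyl member's reaction energy less the methyl member's.

Putting the conductor-like model of toluene in place of the gas phase shifts the methyl member's reaction energy by +2.5 kcal/mol and the methoxymethyl member's by +2.8 kcal/mol; that takes the difference from -3.0 kcal/mol to -2.7 kcal/mol: a change of 0.3 kcal/mol.

For this class the count runs over 381 pairs, which draw on 354 reactions: this change of medium shifts a reaction energy by 2.3 kcal/mol and the difference within a pair by 0.3 kcal/mol, median sizes; in eight pairs out of ten the difference changes by at most 0.5 kcal/mol; for the 298 pairs that can be ranked in the gas phase, the ranking in the conductor-like model of toluene is the same in 288, reversed in none and too close to call in 10; that count includes this pair.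

On a further pair from this class, estimate the difference in the conductor-like model of toluene by the one in the gas phase; eight times out of ten the two lie within 0.5 kcal/mol; the ranking is kept in 288 of 298 ranked pairs; single reaction energies are shifted at least twice as much, 2.3 kcal/mol against 0.3 kcal/mol in the median; the counts compare one setting with the other and give no verdict on the continuum model.

This pair's own difference changes by 0.3 kcal/mol between the two settings, within the rule's 0.5 kcal/mol; the methoxymethyl member stays the lower member, in the gas phase and in the conductor-like model of toluene.

How often such an estimate holds was counted on some computed cases of the class; for further cases it may hold less often.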